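Both members share one carbon frame. In `C[C:6](=[C:4]=O)/[C:3](C)=[CH:2]/C` a ketene unit, C6 doubly bonded to C4 and C4 to oxygen, is joined through C6 to a vinyl unit made of C3 and C2. C6 and C3 each carry a methyl group. C2 carries one hydrogen and the group that varies: methyl in one member, amino in `C[C:6](=[C:4]=O)/[C:3](C)=[CH:2]/N`.

What has to happen? The product `C[C@@:6]12[C:4](=O)[C@:3]1(C)[C@H:2]2C` shows it. C3-C4 forms and C6-C2 forms, so two three-membered rings arise that share the bond between C6 and C3. The varied group therefore sits directly on a reacting atom, C2, and one atom away from C3.

What would one expect from this change? The forecaster reasoned that C4 would be the site that accepts electrons and that C3 would attack it. It reasoned that a methyl group on C2 should push only weakly toward C3, whereas the nitrogen lone pair should make C3 a much better nucleophile. The forecaster pictured positive character growing on C2, which the nitrogen should steady, and negative character that should settle on the oxygen. It thought that the amino group should also steady the starting material, but that the transition state should profit more. The amino member was thus expected to have the easier closure, by a clear margin.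

How high are the two climbs? A convention comes before the answer: unless something else is named, an energy here is an electronic energy at ωB97M-V/def2-TZVP on geometries from B3LYP-D3(BJ)/def2-SVP in the gas phase, and a barrier is counted from the minimum at the reactant end of the path. The calculation gives the direction plainly: the blind forecast that the amino member would have the lower barrier holds: the barrier in electronic energy above the minimum at the reactant end of the path at ωB97M-V/def2-TZVP//B3LYP-D3(BJ)/def2-SVP in the gas phase for the amino member, 44.6 kcal/mol, is lower than that for the methyl member, 59.0 kcal/mol. Set side by side, the barrier in electronic energy above the minimum at the reactant end of the path at ωB97M-V/def2-TZVP//B3LYP-D3(BJ)/def2-SVP in the gas phase of the amino member lies 14.4 kcal/mol below that of the methyl member. On the size of that gap, the blind forecast of 4.0 kcal/mol for the gap by which the amino member would lie below the other, both barriers taken in electronic energy above the minimum at the reactant end of the path at ωB97M-V/def2-TZVP//B3LYP-D3(BJ)/def2-SVP in the gas phase, came out 10.4 kcal/mol too small.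

How far have the bonds come at each saddle point? A word on the yardstick: by bond order is meant the Wiberg bond order in the IAO basis, at B3LYP-D3(BJ)/def2-SVP. C6-C2 ends on the carbon that bears the varied group, and it is the one to ask about. According to the calculation, the share of its change in bond order that C6-C2 has made at the transition state of the amino member, 31%, is smaller than that at the transition state of the methyl member, 39%. Within each member the two new bonds can be set against each other: at the transition state of the methyl member, C6-C2 is less advanced than C3-C4, and at the transition state of the amino member, C6-C2 is less advanced than C3-C4.

What stays put between the members? The calculation finds that the two members are about the same in the mean share of their change in bond order that the two forming bonds have made and the share of its change in bond order that C3-C4 has made, all at the transition state. On the place of the saddle point along the path, the transition state is central in both members.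

How evenly do the bonds change? Here the calculation gives that the synchronicity at the transition state of the methyl member, 0.76, is larger than that at the transition state of the amino member, 0.63.

Where does the step end? For the two bicyclic ketones the calculation gives that the reaction energy in electronic energy between the minima at the two ends of the path at ωB97M-V/def2-TZVP//B3LYP-D3(BJ)/def2-SVP in the gas phase for the amino member, 18.5 kcal/mol, is higher than that for the methyl member, 17.4 kcal/mol.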